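Notes to self on an azide pair. Start from the drawing: `COC[N:2]=[N+:6]=[N-:9].c1coc([C:7]#[CH:3])c1>>COC[n:2]1[n:6][n:9][cH:3][c:7]1-c1ccco1`. Here N2 carries the methoxymethyl group, and the furyl ring sits on C7. The other alkyne carbon, C3, carries only a hydrogen, and N9 is the end nitrogen of the azide chain. The second member swaps one thing: `CS(=O)(=O)[N:2]=[N+:6]=[N-:9]` has a methylsulfonyl group on that same N2, while the partner `[CH:3]#[C:7]c1ccco1` stays as it was. So the change sits directly on a reacting atom. N2-C7 forms and N9-C3 forms. The product of the first member is `COC[n:2]1[n:6][n:9][cH:3][c:7]1-c1ccco1`, where the group on N2 and the furyl ring on C7 stand on neighbouring ring atoms. That ring has five atoms.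

The forecaster pictured the azide as the electrophile and the alkyne as the nucleophile. It reasoned that the furyl group would push density toward C3. The methylsulfonyl group on N2 was thought to pull density out of the azide and make N9 a stronger electrophile. The forecaster argued that the sulfonyl group would also make the azide easier to bend. The methoxymethyl group was thought to act close to a plain alkyl group. The forecaster concluded that the methylsulfonyl member would have the lower barrier, and it also guessed how wide the gap between the two would be.

Unless something else is named, an energy here is an electronic energy at ωB97M-V/def2-TZVP on geometries from B3LYP-D3(BJ)/def2-SVP in the gas phase and a barrier is counted from the separated molecules. On the order of the two barriers, the blind forecast that the methylsulfonyl member would have the lower barrier does not hold: the barrier in electronic energy above the separated molecules at ωB97M-V/def2-TZVP//B3LYP-D3(BJ)/def2-SVP in the gas phase for the methoxymethyl member, 17.6 kcal/mol, is lower than that for the methylsulfonyl member, 19.5 kcal/mol. The size of the gap: the blind forecast of 3.5 kcal/mol for the gap by which the methylsulfonyl member would lie below the other, both barriers taken in electronic energy above the separated molecules at ωB97M-V/def2-TZVP//B3LYP-D3(BJ)/def2-SVP in the gas phase, came out 5.4 kcal/mol too large. In the calculation, the barrier in electronic energy above the separated molecules at ωB97M-V/def2-TZVP//B3LYP-D3(BJ)/def2-SVP in the gas phase of the methoxymethyl member lies 1.9 kcal/mol below that of the methylsulfonyl member. For comparison, the barrier in electronic energy above the separated molecules at B3LYP-D3(BJ)/def2-SVP in the gas phase for the methylsulfonyl member, 11.9 kcal/mol, and that for the methoxymethyl member, 11.6 kcal/mol, are about the same.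

Now the two transition states. Bond orders are Wiberg bond orders in the IAO basis and charges are IAO charges, at B3LYP-D3(BJ)/def2-SVP. The transition state is early in both members. The swap was made on N2, and the bond to ask about next is N2-C7. At N2, the charge on N2 at the transition state of the methylsulfonyl member, -0.48 e, is more negative than that at the transition state of the methoxymethyl member, -0.22 e. The other bond that forms is N9-C3. At its nitrogen end, the charge on N9 at the transition state of the methoxymethyl member, -0.15 e, is more negative than that at the transition state of the methylsulfonyl member, -0.12 e. What about progress along the two bonds? The two members are about the same in the share of its change in bond order that N2-C7 has made, the share of its change in bond order that N9-C3 has made and the charge on C3, all at the transition state. For the methoxymethyl azide on its own, N9-C3 and N2-C7 are about equally far along at the transition state of the methoxymethyl member. Then the far end of the step, where the reaction energy in electronic energy between the separate, relaxed molecules of the two sides at ωB97M-V/def2-TZVP//B3LYP-D3(BJ)/def2-SVP in the gas phase for the methylsulfonyl member, -64.6 kcal/mol, is higher than that for the methoxymethyl member, -76.2 kcal/mol.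

One atom is still open: C7, which carries the furyl ring. The charge on C7 at the transition state of the methoxymethyl member, -0.04 e, is more negative than that at the transition state of the methylsulfonyl member, 0.01 e. Does the charge on C7 go along with the barrier here?

In this pair the lower barrier in electronic energy above the separated molecules at ωB97M-V/def2-TZVP//B3LYP-D3(BJ)/def2-SVP in the gas phase goes with the more negative charge on C7 at the transition state.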